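`C=CC[N+:2](=[CH2:3])[O-:7].CNC(=O)[CH:8]=[CH2:5]>>C=CC[N:2]1[CH2:3][CH2:5][C@@H:8](C(=O)NC)[O:7]1`

`C=CC[N+:2](=[CH2:3])[O-:7].C1CC1[CH:8]=[CH2:5]>>C=CC[N:2]1[CH2:3][CH2:5][C@H:8](C2CC2)[O:7]1`

Read from left to right, both reactions drawn here are of one class: each is a 1,3-dipolar cycloaddition of a nitrone to an alkene.

Same in both: the nitrone, with an allyl group on N2, a methylene carbon C3 double-bonded to N2, and O7 on N2, formally negative against the formally positive N2. The allyl double bond is a bystander in both reactions. The alkene end is shared too: C5 is a terminal methylene double-bonded to C8, and C8 carries one hydrogen and the varied group. Two bonds form, C3-C5 and O7-C8, joining the two ends of the nitrone to the two alkene carbons. Nothing breaks outright as drawn: C3-N2 drops to a single bond, C5-C8 drops to a single bond, and the formal charges on N2 and O7 are gone in the products. The one change sits directly on C8, an atom of a new bond. In the methylcarbamoyl member, C8 holds an amide group through its carbonyl carbon, with a methyl on the amide nitrogen. In the cyclopropyl member, C8 holds a three-membered carbon ring through one ring carbon. Each product is a saturated five-membered ring, running N2, C3, C5, C8, O7 and back to N2, with the allyl group on N2 and the varied group on C8.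

No lower barrier is named where the two lie within 1.0 kcal/mol; the numbers compared are electronic energies in the gas phase; the geometries come from B3LYP-D3(BJ)/def2-SVP for both levels; a barrier means, for both members, the height above the separated molecules. At M06-2X/def2-TZVP the barrier is 7.0 kcal/mol for the methylcarbamoyl member and 12.3 kcal/mol for the cyclopropyl member; the gap is 5.3 kcal/mol, and the lower barrier is the methylcarbamoyl member's. The methylcarbamoyl member's barrier stands at 6.3 kcal/mol and the cyclopropyl member's at 11.5 kcal/mol at ωB97M-V/def2-TZVP: the two lie 5.2 kcal/mol apart, and the methylcarbamoyl member has the lower barrier. Between M06-2X/def2-TZVP and ωB97M-V/def2-TZVP the two barriers move by -0.7 kcal/mol (the methylcarbamoyl member) and -0.8 kcal/mol (the cyclopropyl member): the gap (the cyclopropyl member's barrier less the methylcarbamoyl member's) goes from +5.3 kcal/mol to +5.2 kcal/mol and so moves by 0.1 kcal/mol. For the 268 pairs counted in this class, which 330 reactions make up, the sizes of the moves have these medians: 0.7 kcal/mol for a barrier, 0.2 kcal/mol for a gap; for eight of ten gaps the move is 0.5 kcal/mol or less; among the 170 pairs with a called gap at M06-2X/def2-TZVP the order is the same at ωB97M-V/def2-TZVP for 159, the other way round for none and too close to call for 11; the count holds this pair too. For a further pair of this class, the gap at M06-2X/def2-TZVP carries over to ωB97M-V/def2-TZVP as it is, within 0.5 kcal/mol in eight cases of ten; a barrier by itself moves by 0.7 kcal/mol in the median, at least twice as far as a gap (0.2 kcal/mol); none of these numbers says how accurate either level is. This pair's own move of the gap, 0.1 kcal/mol, lies within the 0.5 kcal/mol of eight in ten; the pair's order holds: the methylcarbamoyl member has the lower barrier at M06-2X/def2-TZVP and at ωB97M-V/def2-TZVP.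

How often such an estimate holds was counted on some computed cases of the class; for further cases it may hold less often.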